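On the middle carbon of this chain sits a methylene group carrying an acetate ester, and at one end of the chain sits a methyl group: `CC(=O)OC[C:6](=[CH:11]/[CH:7]=[CH2:2])/[CH:8]=[CH:1]\[CH3:5]>>CC(=O)OC[C:6](/[CH:11]=[CH:7]\[CH3:2])=[CH:8]/[CH:1]=[CH2:5]`. The step drawn here, read from left to right, is a [1,7]-sigmatropic hydrogen shift.

What do you have in front of you? You have an open chain of seven carbons, running C5, C1, C8, C6, C11, C7, C2, with the acetate ester attached to C6 through one methylene and one oxygen. Where are the double bonds? There are three of them, C1-C8, C6-C11 and C7-C2, alternating with single bonds, and that makes the molecule a conjugated triene. C5 is the methyl carbon, bonded to C1, and H5 is one of its three hydrogens. C2 is the methylene end of the chain, bonded to C7. C1, C8, C11 and C7 each bear one hydrogen, while C6 bears none and holds the ester side chain. Across the C1-C8 double bond, C5 and C6 are drawn cis. Across the C6-C11 double bond, C7 and C8 are drawn cis.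

Which bonds change? Look at the two ends of the chain: H5-C5 breaks and H5-C2 forms. Along the chain, C5-C1, C8-C6 and C11-C7 each rise to a double bond, and C1-C8, C6-C11 and C7-C2 each drop to a single bond.

And the product? C2 is now a methyl carbon with the former H5 among its three hydrogens, and C5 is the new methylene end. Strip away the labels and the two sides are one and the same structure.

Counted from the reactant at its lowest located minimum; in this class one molecule passes through the saddle point; all at B3LYP-D3(BJ)/def2-SVP in the gas phase, the geometries and harmonic frequencies too. Zero-point energy is what a molecule's vibrations keep at absolute zero; a barrier takes in its change from starting point to saddle point. A correction of -2.2 kcal/mol leads from 20.1 kcal/mol in electronic energy to 17.9 kcal/mol with zero-point energy. 333 reactions counted for the class: a median correction of -2.6 kcal/mol, four in five between -3.0 kcal/mol and -2.2 kcal/mol. Taking 2.6 kcal/mol off the electronic barrier of each of these reactions gave the one with zero-point energy to within 0.4 kcal/mol in at least four cases in five: the margin to keep. Here: 17.5 kcal/mol with the median correction, 17.9 kcal/mol by the calculation: 0.4 kcal/mol apart, inside the margin. With the geometries unchanged, a better level, ωB97M-V/def2-TZVP, gives this step an electronic barrier of 27.4 kcal/mol.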